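`CC(=O)[C:6]#[N+:4][O-:9].C[C:8](c1ncco1)=[S:2]`

The ring of atoms in which the bonds change takes in C6, N4, O9, C8 and S2, five reacting atoms at the saddle point of this reaction: `CC(=O)[C:6]#[N+:4][O-:9].C[C:8](c1ncco1)=[S:2]>>CC(=O)[C:6]1=[N:4][O:9][C@:8](C)(c2ncco2)[S:2]1`. As drawn, from left to right, this step is a 1,3-dipolar cycloaddition of a nitrile oxide to a thiocarbonyl group. The nitrile oxide `CC(=O)[C:6]#[N+:4][O-:9]` supplies three atoms of that set as a chain: C6 is joined to N4 by a triple bond and N4 to O9 by a single bond. As drawn, N4 carries the formal positive charge and O9 the formal negative charge. The thiocarbonyl compound `C[C:8](c1ncco1)=[S:2]` supplies the other two atoms, S2 and C8, joined by a double bond. The two ends of the chain, C6 and O9, meet the two ends of that double bond. C6-S2 forms between the carbon of the nitrile oxide and the sulfur. O9-C8 forms between the oxygen of the nitrile oxide and the thiocarbonyl carbon. Of the bonds already present, C6-N4 drops to a double bond and S2-C8 drops to a single bond. N4-O9 is drawn as a single bond on both sides of the arrow. The product `CC(=O)[C:6]1=[N:4][O:9][C@:8](C)(c2ncco2)[S:2]1` is a neutral molecule with no formal charges, and in it C6, N4, O9, C8 and S2 are closed into a ring of five atoms. The groups on the reacting atoms stand on the two carbons. C6 bears an acetyl group, whose carbonyl carbon is bonded directly to C6, and this group stays on C6 in the product. C8 bears a methyl group and an oxazole ring. That ring of five atoms is attached through its carbon between the ring nitrogen and the ring oxygen, which places both of these heteroatoms two bonds from C8. N4, O9 and S2 bear no groups. In the product, C8 is bonded to four different partners, namely S2, O9, the methyl group and the oxazole ring, and it is drawn as a stereocentre of one configuration. Energies are electronic, at B3LYP-D3(BJ)/def2-SVP in the gas phase, counted from the complex of the two partners; how far a bond has come means the share made of its change in Wiberg bond order between the path's two ends. This step's barrier is 9.0 kcal/mol and its reaction energy -21.5 kcal/mol. At the saddle point C6-S2 measures 2.34 Å (bond order 0.34) and O9-C8 measures 2.53 Å (bond order 0.14). The 68 steps of its class, computed alike, have a median of 23% for how far the two forming bonds have come at the saddle point, and eight of ten lie between 18% and 24%; here it is 24% on the mean: this step lies at the upper edge of that span, within a point of its end. Cut in two at their median reaction energy, -35.1 kcal/mol, these steps part so: the more downhill half has its saddle points at a median of 20%, the other half at 24%: in this class the bonds have come less far at the saddle points of the more downhill steps; this step is of the less downhill half. Three classes computed alike, in the order of their median reaction energies, each with that median and with the median of how far the bonds have come at its saddle points: this step's own class, 68 steps: -35.1 kcal/mol, 23%; 195 steps of the kind a rearrangement of an isocyanide to a nitrile: -19.3 kcal/mol, 61%; 89 steps of the kind a four-centre beta-elimination of a 2-substituted ethylsilane: -6.9 kcal/mol, 54%. Within 5 points of the median of this step's class: there lie eight of ten or more of its steps, and so much a next step of the class has to allow for; less far the more downhill that next step is. On the same geometries the more reliable ωB97M-V/def2-TZVP gives this step a reaction energy of -33.3 kcal/mol. At ωB97M-V/def2-TZVP the median reaction energy for this step's class would be about -45 kcal/mol in place of -35.1 kcal/mol.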